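Notes to self on the cycloaddition `CC(=O)[CH:7]=[N+:4]=[N-:8].CO/[CH:9]=[CH:5]/C>>CO[C@H:9]1[N:8]=[N:4][C@@H:7](C(C)=O)[C@@H:5]1C`.

Start with what sits where. In `CC(=O)[CH:7]=[N+:4]=[N-:8]` the carbon C7 carries one hydrogen and the acetyl group, and it is joined to N4, which is drawn with the positive charge; N8 is the terminal nitrogen and is drawn with the negative charge. In `CO/[CH:9]=[CH:5]/C` the double bond is C5-C9: C9 bears the methoxy group and C5 bears a methyl group, and the two groups are drawn trans across the double bond. The product `CO[C@H:9]1[N:8]=[N:4][C@@H:7](C(C)=O)[C@@H:5]1C` is a five-membered ring made of C9, N8, N4, C7 and C5, with the methoxy group still on C9, the acetyl group on C7 and the methyl group on C5.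

Comparing the two sides of the arrow: C7-C5 forms and N8-C9 forms. C5-C9 drops to a single bond and C7-N4 drops to a single bond. The formal charges on N4 and N8 are gone in the product. At the transition state the reacting atoms form a ring of five atoms, and the acetyl carbonyl group is s-trans to the reacting C7-N4 double bond.

Questions to carry along the path. Where do the atoms of the two new bonds stand near the reactant end, and what is the energy there? Where on the path is the transition state, and how high is it? How do the two new bonds compare at that point? What do lengths and bond orders look like near the product end?

Conventions, so I do not mix things up when I come back to this: the level is B3LYP-D3(BJ)/def2-SVP in the gas phase and the energies are given in electronic energy, unless something else is named; a barrier is counted from the complex of the two partners. Also, bond orders are Wiberg bond orders in the IAO basis and charges are IAO charges.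

Reactant end. The things to look at are the two gaps, carbon to carbon and nitrogen to carbon, and the energy that goes with them: at 4% of the stretch of the path in which the bonds change the electronic energy at B3LYP-D3(BJ)/def2-SVP in the gas phase is 12.7 kcal/mol above the complex of the two partners, with C7-C5 at 2.58 Å (bond order 0.06), N8-C9 at 2.56 Å (0.06).

Next thing to locate is the top of the profile. In the calculation, the transition state lies at 38% of the stretch of the path in which the bonds change. On its character, judged by how far the bond changes have come, the transition state is early. On the two new bonds there, C7-C5 and N8-C9 are about equally far along at the transition state. As for the shape of the whole profile, the path runs in one stage.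

How high is the top? The path's own level yields a 23.6 kcal/mol barrier in electronic energy above the complex of the two partners at B3LYP-D3(BJ)/def2-SVP in the gas phase. The single-point refinement on the same geometries comes out as a 25.9 kcal/mol barrier in electronic energy above the complex of the two partners at ωB97M-V/def2-TZVP//B3LYP-D3(BJ)/def2-SVP in the gas phase.

Product end. Same two contacts to check, now as ring bonds, plus the energy against the starting complex: at 97% of the stretch of the path in which the bonds change the electronic energy at B3LYP-D3(BJ)/def2-SVP in the gas phase is 11.5 kcal/mol below the complex of the two partners, with C7-C5 at 1.58 Å (bond order 0.94), N8-C9 at 1.68 Å (0.84).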